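Start with the drawing, `C/[N:1]=[CH:6]/[O:5][C:2](=O)c1ccc(Br)cc1>>C[N:1]([CH:6]=[O:5])[C:2](=O)c1ccc(Br)cc1`, and with what sits on the reacting atoms. N1 carries a methyl group and is double-bonded to C6. C6 bears one hydrogen and O5, and O5 holds C2, the carbonyl carbon of a benzoyl group with bromine on its ring. Reading across, N1-C2 forms and O5-C2 breaks, so the benzoyl group passes from oxygen to nitrogen. C6-O5 rises to a double bond and C6-N1 drops to a single bond, which leaves a formyl group and the benzoyl group side by side on N1.

The step drawn here, read from left to right, is a Mumm rearrangement.

From these structures one would expect the nitrogen lone pair to add into the carbonyl at C2 while O5 departs. The forecaster pictured a tight ring at the saddle point, and it thought that bending the lone pair toward C2 would cost energy. The forecaster reasoned that the bromophenyl ring and the methyl group on N1 should both ease the attack. It expected the cost of the ring to outweigh that help.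

The product should also lie below the reactant. The forecaster reasoned that the nitrogen lone pair would spread into both carbonyl groups of the product, whereas the reactant would offer weaker conjugation and an ester. It argued that a strong new carbonyl double bond should favour the exchange too, but that two acyl groups competing for one lone pair would take some of that back.

For the figures that come next, energies are given in electronic energy at ωB97M-V/def2-TZVP//B3LYP-D3(BJ)/def2-SVP in the gas phase, unless something else is named, and a barrier is counted from the reactant at its lowest located minimum. The climb to the saddle point comes out as a barrier in electronic energy above the reactant at its lowest located minimum at ωB97M-V/def2-TZVP//B3LYP-D3(BJ)/def2-SVP in the gas phase that comes to 24.5 kcal/mol. The blind forecast of 30.0 kcal/mol for the barrier in electronic energy above the reactant at its lowest located minimum at ωB97M-V/def2-TZVP//B3LYP-D3(BJ)/def2-SVP in the gas phase was 5.5 kcal/mol too high.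

The count can also begin somewhere else on the reactant side. Starting from the minimum at the reactant end of the path, the calculation has a barrier in electronic energy above the minimum at the reactant end of the path at ωB97M-V/def2-TZVP//B3LYP-D3(BJ)/def2-SVP in the gas phase that comes to 22.9 kcal/mol.

Now leave the structures alone and change the method. With the saddle point and the minima on both sides kept as optimised at B3LYP-D3(BJ)/def2-SVP, the barrier in electronic energy above the reactant at its lowest located minimum in the gas phase comes to 22.7 kcal/mol at B3LYP-D3(BJ)/def2-SVP, 22.5 kcal/mol at B3LYP-D3(BJ)/6-31G(d), 22.1 kcal/mol at B3LYP-D3(BJ)/def2-TZVP, 22.7 kcal/mol at PBE0-D3(BJ)/def2-SVP and 24.5 kcal/mol at ωB97M-V/def2-TZVP. Swapping the basis set is one such move: in electronic energy in the gas phase, the change from B3LYP-D3(BJ)/def2-SVP to B3LYP-D3(BJ)/6-31G(d)//B3LYP-D3(BJ)/def2-SVP moves the barrier, counted from the reactant at its lowest located minimum, by 0.2 kcal/mol, which counts as about the same. A second basis set offers another check: in electronic energy in the gas phase, the change from B3LYP-D3(BJ)/def2-SVP to B3LYP-D3(BJ)/def2-TZVP//B3LYP-D3(BJ)/def2-SVP moves the barrier, counted from the reactant at its lowest located minimum, by 0.6 kcal/mol, which counts as about the same. For a change of functional, in electronic energy in the gas phase, the change from B3LYP-D3(BJ)/def2-SVP to PBE0-D3(BJ)/def2-SVP//B3LYP-D3(BJ)/def2-SVP moves the barrier, counted from the reactant at its lowest located minimum, by 0.0 kcal/mol, which counts as about the same.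

Where does the step lead? The step has a -15.3 kcal/mol reaction energy in electronic energy between the minima at the two ends of the path at ωB97M-V/def2-TZVP//B3LYP-D3(BJ)/def2-SVP in the gas phase. The calculation also holds a -17.3 kcal/mol reaction energy in electronic energy between the minima at the two ends of the path at B3LYP-D3(BJ)/def2-SVP in the gas phase. The two sides show a -16.2 kcal/mol reaction energy in electronic energy between the separate, relaxed molecules of the two sides at ωB97M-V/def2-TZVP//B3LYP-D3(BJ)/def2-SVP in the gas phase. The blind forecast of -16.0 kcal/mol for the reaction energy in electronic energy between the separate, relaxed molecules of the two sides at ωB97M-V/def2-TZVP//B3LYP-D3(BJ)/def2-SVP in the gas phase was 0.2 kcal/mol too high, which counts as a hit.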